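Let us start at the board with one member drawn out, the oxazol-2-yl one: `[CH2:7]=[S+:5][O-:2].c1coc(C[C:3]#[CH:9])n1>>c1coc(C[C:3]2=[CH:9][CH2:7][S:5][O:2]2)n1`. The alkyne here is `[CH:9]#[C:3]Cc1ncco1`, and its partner is the three-atom chain `[CH2:7]=[S+:5][O-:2]`, with C7, S5 and O2 in a row. Look at what sits on the reacting atoms. C9 is the terminal alkyne carbon and carries a hydrogen. C3, the inner alkyne carbon, carries a methylene carbon, and on that methylene hangs the group we vary. C7 is a methylene end, and S5 and O2 bear no substituent.

All five members share this frame. Two bonds form, C7-C9 and O2-C3, and the new ring holds C3, C9, C7, S5 and O2. C7-S5 drops to a single bond, and the triple bond between C3 and C9 ends up as a double bond. At the transition state the reacting atoms form a ring of five atoms in every member.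

Now the differences, read off the drawings. The varied group touches no reacting atom: the methylene stands between it and C3. In the oxazol-2-yl member the group is a five-membered ring, joined through the carbon between its oxygen and its nitrogen. The 3-furyl member, `C#CCc1ccoc1`, also has a five-membered ring, but its point of attachment has only carbon neighbours in the ring. The two pyridyl members, `C#CCc1ccccn1` and `C#CCc1cccnc1`, have six-membered rings: in the 2-pyridyl group the nitrogen is bonded to the point of attachment, and in the 3-pyridyl group it stands one atom further out. The dimethylcarbamoyl member, `C#CCC(=O)N(C)C`, has no ring in the group at all, and its carbonyl carbon bears both oxygen and nitrogen. We can sort them on that basis: oxazol-2-yl, 2-pyridyl and dimethylcarbamoyl have a heteroatom bonded to the attachment carbon, while 3-furyl and 3-pyridyl have carbon neighbours there.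

How high is the climb in each member? And which other quantity moves from member to member along with it?

Before we write an energy on the board, a word on how to read it: unless the sentence names something else, read every energy as electronic energy at ωB97M-V/def2-TZVP on geometries from B3LYP-D3(BJ)/def2-SVP in the gas phase and every barrier as measured from the separated molecules. In the calculation, in rising order of the barrier in electronic energy above the separated molecules at ωB97M-V/def2-TZVP//B3LYP-D3(BJ)/def2-SVP in the gas phase: the oxazol-2-yl member, 19.8 kcal/mol, and the 3-furyl member, 19.9 kcal/mol, and the dimethylcarbamoyl member, 20.0 kcal/mol, and the 3-pyridyl member, 20.3 kcal/mol, and the 2-pyridyl member, 20.7 kcal/mol, about the same. Across the members we have a range of 0.9 kcal/mol between the lowest and the highest value of the barrier in electronic energy above the separated molecules at ωB97M-V/def2-TZVP//B3LYP-D3(BJ)/def2-SVP in the gas phase in the series. Beside it stands a range of 2.0 kcal/mol between the lowest and the highest value of the barrier in electronic energy above the separated molecules at B3LYP-D3(BJ)/def2-SVP in the gas phase in the series.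

We take the other quantities one at a time. How long is the C7-C9 contact at the saddle point? In the optimised structures, in rising order of the length of C7-C9 at the transition state: the 2-pyridyl member, 2.08 Å, and the dimethylcarbamoyl member, 2.08 Å, about the same; the 3-furyl member, 2.13 Å, and the 3-pyridyl member, 2.13 Å, and the oxazol-2-yl member, 2.13 Å, about the same. And the other new bond, O2-C3? On that bond, in rising order of the length of O2-C3 at the transition state: the oxazol-2-yl member, 2.32 Å, and the 3-pyridyl member, 2.34 Å, and the 3-furyl member, 2.35 Å, about the same; the dimethylcarbamoyl member, 2.44 Å; the 2-pyridyl member, 2.48 Å.

To speak of charge and of progress along a bond we need a convention: charges are IAO charges and bond orders are Wiberg bond orders in the IAO basis, at B3LYP-D3(BJ)/def2-SVP. Where on the path does the saddle point stand? The transition state is early in all five members.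

Which new bond has come further? We take the dimethylcarbamoyl and 2-pyridyl members to begin with. C7-C9 is further along than O2-C3 at the transition state of the dimethylcarbamoyl member, and C7-C9 is further along than O2-C3 at the transition state of the 2-pyridyl member. Now the 3-furyl and 3-pyridyl members: at the transition state of the 3-furyl member, C7-C9 is further along than O2-C3, and C7-C9 is further along than O2-C3 at the transition state of the 3-pyridyl member.

Now a charge, on O2, the oxygen that closes onto C3. The calculation has O2 with a charge of -0.74 e at the transition state of the oxazol-2-yl member, O2 with a charge of -0.74 e at the transition state of the 3-furyl member and O2 with a charge of -0.74 e at the transition state of the 3-pyridyl member. For the remaining two members it has O2 with a charge of -0.76 e at the transition state of the dimethylcarbamoyl member and O2 with a charge of -0.76 e at the transition state of the 2-pyridyl member.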